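`CS[C:6]([O:4][C@@H:2](CC(F)F)[CH2:3]C)=[S:5]`

A: Take the ring of six reacting atoms at the saddle point: H3, C3, C2, O4, C6 and S5. The reaction as drawn is `CS[C:6]([O:4][C@@H:2](CC(F)F)[CH2:3]C)=[S:5]>>C/[CH:3]=[CH:2]\CC(F)F.CS[C:6](=[O:4])[SH:5]`.

B: Read me the left side. What is attached to what?

A: C6 carries a methylthio group, a double bond to S5 and a single bond to O4. O4 links C6 to C2. C2 also bears a difluoroethyl group, and its neighbour C3 bears a methyl group and H3.

B: And on the right side?

A: S5 takes H3 from C3: H3-S5 forms and H3-C3 breaks. C2-O4 breaks in the same step. C3-C2 rises to a double bond, O4-C6 rises to a double bond, and C6-S5 drops to a single bond. As drawn, from left to right, this step is a Chugaev elimination.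

B: Two questions are open. How high is this barrier, and how far does the number differ from level to level? Where was the saddle point located?

A: The saddle point and the minima on both sides were optimised at B3LYP-D3(BJ)/def2-SVP, and every other level here is a single point on those structures. The level is B3LYP-D3(BJ)/def2-SVP in the gas phase, the energies are given in electronic energy and a barrier is counted from the reactant at its lowest located minimum, unless something else is named. The calculation finds a barrier that comes to 36.9 kcal/mol in electronic energy above the reactant at its lowest located minimum at B3LYP-D3(BJ)/def2-SVP in the gas phase. For the step as a whole, it gives a 17.4 kcal/mol reaction energy in electronic energy between the separate, relaxed molecules of the two sides at B3LYP-D3(BJ)/def2-SVP in the gas phase.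

B: Take the other basis set with this functional. What comes out at B3LYP-D3(BJ)/6-31G(d)?

A: This single point has a barrier that comes to 37.5 kcal/mol in electronic energy above the reactant at its lowest located minimum at B3LYP-D3(BJ)/6-31G(d)//B3LYP-D3(BJ)/def2-SVP in the gas phase. Between the two sides it places a 20.2 kcal/mol reaction energy in electronic energy between the separate, relaxed molecules of the two sides at B3LYP-D3(BJ)/6-31G(d)//B3LYP-D3(BJ)/def2-SVP in the gas phase. From B3LYP-D3(BJ)/def2-SVP to B3LYP-D3(BJ)/6-31G(d)//B3LYP-D3(BJ)/def2-SVP the barrier, counted from the reactant at its lowest located minimum, moves by 0.6 kcal/mol: the two values count as about the same; both barriers are in electronic energy in the gas phase.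

B: Now a different functional. What does PBE0-D3(BJ)/def2-TZVP give?

A: Here the step shows a barrier that comes to 38.3 kcal/mol in electronic energy above the reactant at its lowest located minimum at PBE0-D3(BJ)/def2-TZVP//B3LYP-D3(BJ)/def2-SVP in the gas phase. Its two sides stand at a 16.0 kcal/mol reaction energy in electronic energy between the separate, relaxed molecules of the two sides at PBE0-D3(BJ)/def2-TZVP//B3LYP-D3(BJ)/def2-SVP in the gas phase. From B3LYP-D3(BJ)/def2-SVP to PBE0-D3(BJ)/def2-TZVP//B3LYP-D3(BJ)/def2-SVP the barrier, counted from the reactant at its lowest located minimum, rises by 1.4 kcal/mol; both barriers are in electronic energy in the gas phase.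

B: What about M06-2X/6-311+G(d,p)?

A: The single point there yields a barrier that comes to 43.2 kcal/mol in electronic energy above the reactant at its lowest located minimum at M06-2X/6-311+G(d,p)//B3LYP-D3(BJ)/def2-SVP in the gas phase. For the two sides we have a 17.5 kcal/mol reaction energy in electronic energy between the separate, relaxed molecules of the two sides at M06-2X/6-311+G(d,p)//B3LYP-D3(BJ)/def2-SVP in the gas phase. From B3LYP-D3(BJ)/def2-SVP to M06-2X/6-311+G(d,p)//B3LYP-D3(BJ)/def2-SVP the barrier, counted from the reactant at its lowest located minimum, rises by 6.3 kcal/mol; both barriers are in electronic energy in the gas phase.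

B: One level remains, ωB97M-V/def2-TZVP. What are its numbers?

A: Computed there, the step has a barrier that comes to 42.8 kcal/mol in electronic energy above the reactant at its lowest located minimum at ωB97M-V/def2-TZVP//B3LYP-D3(BJ)/def2-SVP in the gas phase. The two sides come out with a 15.1 kcal/mol reaction energy in electronic energy between the separate, relaxed molecules of the two sides at ωB97M-V/def2-TZVP//B3LYP-D3(BJ)/def2-SVP in the gas phase. From B3LYP-D3(BJ)/def2-SVP to ωB97M-V/def2-TZVP//B3LYP-D3(BJ)/def2-SVP the barrier, counted from the reactant at its lowest located minimum, rises by 5.9 kcal/mol; both barriers are in electronic energy in the gas phase.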